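What happens in this step, and how far does its barrier move between two kinds of calculation?

Start with the groups that sit on and next to the reacting carbons in the reaction as drawn: `CC(C)(C)[C:5](C(=[OH+])[C:7](Cl)=[CH2:9])=[CH2:1]>>CC(C)(C)[C:5]1=C(O)[C+:7](Cl)[CH2:9][CH2:1]1`. The step drawn here, read from left to right, is a Nazarov cyclisation.

The reactant, `[CH2:9]=[C:7](Cl)C(=[OH+])[C:5](=[CH2:1])C(C)(C)C`, carries its formal positive charge on an oxygen that also bears a hydrogen. That oxygen is double-bonded to a central carbon, which has no label. The spine of the molecule runs from C1 through C5 to the central carbon, and on through C7 to C9. On one side of the central carbon lies C5, which carries a tert-butyl group and is double-bonded to the methylene end C1. On the other side lies C7, which carries a chlorine atom and is double-bonded to the methylene end C9. Each neighbour of the central carbon is therefore the inner end of a carbon-carbon double bond. The two outer ends, C1 and C9, each bear two hydrogens and no other group, and they share no bond in the reactant.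

Now the changes between these labelled atoms. C9-C1 forms, a new single bond between the two methylene ends. C5-C1 drops to a single bond, and C9-C7 drops to a single bond.

The product, `CC(C)(C)[C:5]1=C(O)[C+:7](Cl)[CH2:9][CH2:1]1`, is a ring of five carbon atoms. Its new ring double bond links the carbon bearing the hydroxyl group to the carbon bearing the tert-butyl group. C7 bears the chlorine atom and the formal positive charge.

Gas phase, electronic energies, barriers from the reactant at its lowest located minimum; the geometries come from B3LYP-D3(BJ)/def2-SVP. 11.4 kcal/mol at B3LYP-D3(BJ)/def2-SVP, 11.2 kcal/mol at B3LYP-D3(BJ)/def2-TZVP: this step's barrier moves by -0.2 kcal/mol between the two. Its class, 130 steps computed alike, has a median of -0.4 kcal/mol for that change, with eight of ten from -1.5 kcal/mol to +0.2 kcal/mol: this step lies inside that span. The class's median move, -0.4 kcal/mol, is small: what counts on a next step of this class computed alike is the allowance: the barrier at B3LYP-D3(BJ)/def2-SVP with the median added came within 1.1 kcal/mol of the barrier at B3LYP-D3(BJ)/def2-TZVP in eight of ten or more of these steps. This step's own sum, 11.0 kcal/mol, misses its barrier at B3LYP-D3(BJ)/def2-TZVP by 0.2 kcal/mol: within the allowance; taken as it is, the barrier at B3LYP-D3(BJ)/def2-SVP misses that at B3LYP-D3(BJ)/def2-TZVP by 0.2 kcal/mol; this step is one of the 130 steps counted.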